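Let us start at the reactant end of the path, with the two partners and the ring they give, all as drawn: `CC(C)/[CH:8]=[S+:5]/[O-:3].COC(=O)OC[C:1]#[CH:6]>>COC(=O)OC[C:1]1=[CH:6][O:3][S:5][C@H:8]1C(C)C`.

As drawn, from left to right, this step is a 1,3-dipolar cycloaddition of a sulfine (a thiocarbonyl oxide) to an alkyne.

Take the left-hand partner, `CC(C)/[CH:8]=[S+:5]/[O-:3]`, and read it atom by atom. C8 carries an isopropyl group and one hydrogen and is double-bonded to S5. S5 holds the positive formal charge, and O3, bonded to S5, holds the negative one. The other partner, `[CH:6]#[C:1]COC(=O)OC`, is a terminal alkyne. C6 carries the hydrogen, and C1 carries a methylene group, which leads through an oxygen atom to the methyl carbonate.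

Now you can read off the right-hand side for yourself, `COC(=O)OC[C:1]1=[CH:6][O:3][S:5][C@H:8]1C(C)C`. Two bonds form, C8-C1 and O3-C6. You can walk round the new ring from C1 to C6, on to O3, S5 and C8, and back to C1, so it has five atoms. C1-C6 is a triple bond on the left and a double bond on the right, and C8-S5 drops to a single bond. The isopropyl group stays on C8, and the methylene group stays on C1.

Two conventions for what comes next. The bond orders are of Wiberg's kind, in the IAO basis and the charges are IAO charges. Unless something else is named, an energy here is an electronic energy at B3LYP-D3(BJ)/def2-SVP in the gas phase, and a barrier is counted from the complex of the two partners.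

How far apart are C8 and C1, and O3 and C6, on the climb? In the calculation, 26% into the stretch of the path in which the bonds change, the electronic energy at B3LYP-D3(BJ)/def2-SVP in the gas phase stands at 19.2 kcal/mol above the complex of the two partners; C8-C1 is 2.44 Å long (bond order 0.18), O3-C6 is 2.22 Å long (0.20).

Where does the transition state lie on the way to C8-C1 and O3-C6? The transition state comes at 38% of the stretch of the path in which the bonds change. How high is the barrier to forming C8-C1 and O3-C6? In the calculation it comes out as a barrier of 20.8 kcal/mol in electronic energy above the complex of the two partners at B3LYP-D3(BJ)/def2-SVP in the gas phase. Beside it stands a barrier of 27.7 kcal/mol in electronic energy above the complex of the two partners at ωB97M-V/def2-TZVP//B3LYP-D3(BJ)/def2-SVP in the gas phase.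

And how far have the bond changes at C8, C1, O3 and C6 come by then? Judged by how far the bond changes have come, the transition state is early. The path runs in one stage.

What do C8-C1 and O3-C6 look like further along? On the computed path, 96% into the stretch of the path in which the bonds change, the electronic energy at B3LYP-D3(BJ)/def2-SVP in the gas phase stands at 33.9 kcal/mol below the complex of the two partners; C8-C1 is 1.69 Å long (bond order 0.93), O3-C6 is 1.42 Å long (1.02).

At 96% of that stretch the path is not yet at its end: the energy there lies 23.9 kcal/mol above the minimum at the product end of the path. The whole step carries a reaction energy of -57.8 kcal/mol in electronic energy between the minima at the two ends of the path at B3LYP-D3(BJ)/def2-SVP in the gas phase. The def2-SVP basis is too small for the bonds of oxidised sulfur. B3LYP-D3(BJ)/def2-SVP puts this step's reaction energy too low: on the same geometries ωB97M-V/def2-TZVP gives -48.2 kcal/mol.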